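`C[C:6](C)=[N+:1](C(F)(F)F)[BH3-:4]>>C[CH:6](C)[N:1](C(F)(F)F)[BH2:4]`

`C[C:6](C)=[N+:1](C1CC1)[BH3-:4]>>C[CH:6](C)[N:1](C1CC1)[BH2:4]`

As drawn, from left to right, either reaction is a hydride shift from boron to carbon in the Lewis adduct of a borane and an imine.

The single change between the two structures is the group on N1: the trifluoromethyl member carries a trifluoromethyl group there, and the cyclopropyl member carries a cyclopropyl group, a three-membered carbon ring joined to N1 through one of its carbons. In each reactant, N1 bears a formal positive charge and B4 a formal negative charge. N1 is bonded to B4 and doubly bonded to C6, C6 holds two methyl groups, and B4 holds three hydrogens, one of them H4. In both reactions the B4-H4 bond breaks and the H4-C6 bond forms in the same step, while C6-N1 drops to a single bond. The varied group stands on N1, next to both B4 and C6, the two atoms that give up and take up H4. Each product has no formal charges: N1 bears the varied group, an isopropyl group built on C6, and B4 with its two remaining hydrogens.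

The kind of energy and the level stay the same throughout: electronic energy, at B3LYP-D3(BJ)/def2-SVP; gaps of 1.0 kcal/mol or less are left uncalled; the zero of both barriers is the reactant at its lowest located minimum; one set of geometries, from the gas phase, serves both media.

The trifluoromethyl member comes to a barrier of 17.0 kcal/mol in the gas phase, the cyclopropyl member to one of 25.4 kcal/mol; the gap is 8.4 kcal/mol, and the lower barrier is the trifluoromethyl member's.

For the trifluoromethyl member the barrier in a conductor-like polarizable continuum model of acetonitrile is 19.4 kcal/mol, for the cyclopropyl member it is 28.8 kcal/mol, a gap of 9.4 kcal/mol with the trifluoromethyl member as the lower.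

The change from the gas phase to the conductor-like model of acetonitrile moves the trifluoromethyl member's barrier by +2.4 kcal/mol and the cyclopropyl member's by +3.4 kcal/mol; with its sign, as the cyclopropyl member's barrier less the trifluoromethyl member's, the gap reads +8.4 kcal/mol and then +9.4 kcal/mol: a move of 1.0 kcal/mol.

Over 115 counted pairs, made of 80 reactions of this class, a barrier's move has a median size of 2.7 kcal/mol, a gap's move one of 0.5 kcal/mol, and eight of ten gaps move by no more than 1.0 kcal/mol; of the 75 pairs whose gap is called in the gas phase, the order is kept in the conductor-like model of acetonitrile by 65, turned round by none and too close to call for 10; the count holds this pair too.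

Where a further pair of the class comes in, the gap in the gas phase stands for the gap in the conductor-like model of acetonitrile, give or take 1.0 kcal/mol in eight cases of ten; against a gap's 0.5 kcal/mol, a barrier's own median move is 2.7 kcal/mol: twice as much or more; these numbers leave aside how near the continuum model comes to the truth.

For this pair the gap's move is 1.0 kcal/mol: within the 1.0 kcal/mol of eight in ten; the pair's order holds: the trifluoromethyl member has the lower barrier in the gas phase and in the conductor-like model of acetonitrile.

How often such an estimate holds was counted on some computed cases of the class; for further cases it may hold less often.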